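`CC(=O)[C@:5]1(C(F)(F)F)[CH2:9][C:8](=O)[O:6]1`

C5 carries an acetyl group and a trifluoromethyl group, C9 is a methylene carbon, and C8 is a carbonyl carbon: `CC(=O)[C@:5]1(C(F)(F)F)[CH2:9][C:8](=O)[O:6]1>>CC(=O)[C:5](C(F)(F)F)=[CH2:9].O=[C:8]=[O:6]`.

As drawn, from left to right, this step is a loss of carbon dioxide from a beta-lactone ([2+2] cycloreversion to an alkene).

The reactant is a four-membered lactone, with ring atoms C5, C9, C8 and O6. O6 is the ring oxygen, bonded to C5 and to C8, and the exocyclic oxygen on C8 is the carbonyl oxygen. C5 is drawn as a stereocentre, bearing four different groups, and it has no hydrogen. C5-O6 breaks and C9-C8 breaks. C9-C5 rises to a double bond, which gives the alkene: its methylene end is C9, and its other carbon, C5, holds the acetyl and trifluoromethyl groups. That alkene is an enone, with the new double bond attached directly to the ketone carbonyl carbon. O6-C8 rises to a double bond, and C8 leaves with its two oxygens as carbon dioxide. The stereocentre at C5 is gone in the product, where C5 has three neighbours.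

As its zero a barrier has the reactant at its lowest located minimum; every barrier here is an electronic energy at B3LYP-D3(BJ)/def2-SVP; the geometries are those optimised in the gas phase, and a solvent model enters by single-point energies on them.

In the gas phase this step's barrier is 41.6 kcal/mol; in a conductor-like polarizable continuum model of toluene it is 42.1 kcal/mol: the change of medium shifts the barrier by +0.5 kcal/mol.

Among the steps counted for the class, 172 in all, the median of the shifts is -2.1 kcal/mol, and -3.5 kcal/mol to -0.3 kcal/mol is the span of eight in ten; this step is one of the counted; it lies above that span.

For a further step that belongs to this class, the barrier in the gas phase less 2.1 kcal/mol serves as the estimate of the one in the conductor-like model of toluene, the margin being 1.8 kcal/mol, the span's greatest distance from the median; such a margin leaves the continuum model's own error aside; at 1.8 kcal/mol the margin is over half of the median's 2.1 kcal/mol: the rule says which way the barrier shifts rather than how far.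

Carried out on this step, the rule gives 41.6 kcal/mol less 2.1 kcal/mol, that is 39.5 kcal/mol; in the conductor-like model of toluene the calculation finds 42.1 kcal/mol, so that 2.6 kcal/mol lies between the two, outside the margin; the barrier in the gas phase, left as it is, lies 0.5 kcal/mol from the value computed in the conductor-like model of toluene: nearer than the rule's estimate.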